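Where does the transferred hydrogen stand at the transition state of this step? The step as drawn is `c1(scc(n1)-c1ccc(c(c1)F)-n1cnc(c1)C)N([C:7](=[O:9])[O:8][C:5](C)([CH3:1])C)c1n(nc2c1CCCCC2)CC>>n1c(scc1-c1cc(F)c(cc1)-n1cnc(C)c1)N(c1c2c(CCCCC2)nn1CC)[C:7]([OH:9])=[O:8].C[C:5](=[CH2:1])C`. Read left to right, the step is a loss of isobutene from a tert-butyl carbamate.

The labelled structures show that one bond forms and two break: O9-H1 forms, and O8-C5 and C1-H1 break. In the reactant H1 sits on C1, one of the three methyl carbons of the tert-butyl group; in the product it sits on O9. C5 is the central carbon of that group, and it carries O8, C1 and two other methyl groups. C7 is the carbamate carbon, bonded to O8, to O9 and to a nitrogen that also bears a thiazole ring and a pyrazole ring. The drawn structures show three changes of bond type in the same step: C7-O9 turns into a single bond, C7-O8 becomes double, and C5-C1 becomes double. Two questions stand open. Has O8-C5 stretched more than the bonds around H1? Does H1 lie nearer to C1 or to O9?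

For the two bonds that break, the computation shows C1-H1 at 1.09 Å in the path's first minimum and an O8-C5 distance of 1.47 Å in the path's first minimum. The bond that forms has O9-H1 of length 0.98 Å at the path's end. The structure between them has O9-H1 of length 1.44 Å and O8-C5 at 2.29 Å and C1-H1 at 1.24 Å at the saddle point.

Bond orders come next. Here the bond orders are Wiberg values, taken from GFN2-xTB. Around H1 the calculation gives C1-H1 with a bond order of 0.55 in the transition structure and O9-H1 with a bond order of 0.26. The bond to the tert-butyl carbon appears as O8-C5 with a bond order of 0.14. What of the bonds at the carbamate carbon? There the computed structure shows C7-O9 with a bond order of 1.35 and C7-O8 with a bond order of 1.49. In the fragment that becomes isobutene, the structure has C5-C1 with a bond order of 1.37.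

What does the step cost, and where do the products lie? The source of the structures and energies is a neural network potential, OrbMol v2. The potential imitates ωB97M-V in def2-TZVPD. Electronic energies were corrected by a small network trained on like steps at the potential's target DFT level. In what follows, gas-phase electronic energy is meant, counted from the path's first minimum. This step carries an activation barrier of 41.0 kcal/mol. For the step as a whole there is a 15.6 kcal/mol reaction energy, between the minima at either end, where the products lie together as one complex. The path started from a single initial conformer. Zero-point energy is missing from the electronic energies, while a hydrogen moves in this step.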